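`C/[N+:1]([O-:7])=[CH:6]/c1ccc(F)cc1.FC[C:9]#[CH:5]`

I start with the groups. In one molecule, C6 carries a hydrogen and a fluorophenyl ring, while N1 carries a methyl group and O7. N1 has a formal plus charge and O7 a formal minus charge. In the other molecule, C5 is a terminal carbon with one hydrogen, and C9 carries a fluoromethyl group. I write the step down: `C/[N+:1]([O-:7])=[CH:6]/c1ccc(F)cc1.FC[C:9]#[CH:5]>>C[N:1]1[O:7][C:9](CF)=[CH:5][C@@H:6]1c1ccc(F)cc1`.

The step drawn here, read from left to right, is a 1,3-dipolar cycloaddition of a nitrone to an alkyne.

C6-C5 forms. O7-C9 forms. So two new bonds close a ring of five atoms: N1, O7, C9, C5 and C6. C6-N1 drops to a single bond. C5-C9 is triple as drawn on the left and double in the product ring. C6 keeps its fluorophenyl ring.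

How high is the climb? The forecaster reasoned that nitrones would add to alkynes a little more slowly than to activated alkenes. It thought the fluoromethyl group only mildly activating.

How far down does the step go? The forecaster reasoned that two pi bonds would be traded for two sigma bonds. It expected a strongly downhill step, and it reasoned that an alkyne would go further than an alkene because its pi system would be weaker. It also expected the weak nitrogen-oxygen bond of the product to limit that gain.

Now I commit to energies. Unless something else is named, an energy here is an electronic energy at ωB97M-V/def2-TZVP on geometries from B3LYP-D3(BJ)/def2-SVP in the gas phase and a barrier is counted from the separated molecules. The calculation gives a barrier of 12.7 kcal/mol at ωB97M-V/def2-TZVP//B3LYP-D3(BJ)/def2-SVP in the gas phase, in electronic energy, above the separated molecules. On the height of the climb, the blind forecast of 17.0 kcal/mol for the barrier in electronic energy above the separated molecules at ωB97M-V/def2-TZVP//B3LYP-D3(BJ)/def2-SVP in the gas phase came out 4.3 kcal/mol too high.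

Next I keep the geometries and change only the method. The barrier in electronic energy above the separated molecules in the gas phase, always with the saddle point and the minima on both sides as optimised at B3LYP-D3(BJ)/def2-SVP, comes to 8.6 kcal/mol at B3LYP-D3(BJ)/def2-SVP, 9.6 kcal/mol at M06-2X/6-31G(d), 14.5 kcal/mol at M06-2X/def2-TZVP, 7.0 kcal/mol at PBE0-D3(BJ)/def2-SVP and 12.7 kcal/mol at ωB97M-V/def2-TZVP. I compare these with the geometry's own level, one at a time. With B3LYP-D3(BJ)/def2-SVP as the reference, M06-2X/6-31G(d)//B3LYP-D3(BJ)/def2-SVP moves the barrier, counted from the separated molecules, by no more than 1.0 kcal/mol, in electronic energy in the gas phase: the two values count as about the same. Next, with B3LYP-D3(BJ)/def2-SVP as the reference, M06-2X/def2-TZVP//B3LYP-D3(BJ)/def2-SVP gives a barrier, counted from the separated molecules, that is 5.9 kcal/mol higher, in electronic energy in the gas phase. Last, with B3LYP-D3(BJ)/def2-SVP as the reference, PBE0-D3(BJ)/def2-SVP//B3LYP-D3(BJ)/def2-SVP gives a barrier, counted from the separated molecules, that is 1.6 kcal/mol lower, in electronic energy in the gas phase.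

Now I turn to where the step leads. The step has a -37.3 kcal/mol reaction energy at B3LYP-D3(BJ)/def2-SVP in the gas phase, in electronic energy, between the minima at the two ends of the path. I also find a -42.1 kcal/mol reaction energy at ωB97M-V/def2-TZVP//B3LYP-D3(BJ)/def2-SVP in the gas phase, in electronic energy, between the minima at the two ends of the path. The calculation adds a -48.3 kcal/mol reaction energy at ωB97M-V/def2-TZVP//B3LYP-D3(BJ)/def2-SVP in the gas phase, in electronic energy, between the separate, relaxed molecules of the two sides. The blind forecast of -45.0 kcal/mol for the reaction energy in electronic energy between the separate, relaxed molecules of the two sides at ωB97M-V/def2-TZVP//B3LYP-D3(BJ)/def2-SVP in the gas phase came out 3.3 kcal/mol too high.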